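`C/[CH:4]=[CH:7]\[N:8](C)[C:2](N)=O`

Nitrogen N8 of a urea bears a methyl group and a propenyl chain, and the carbonyl carbon C2 next to it bears the carbonyl oxygen and an amino group: `C/[CH:4]=[CH:7]\[N:8](C)[C:2](N)=O>>C[CH:4]([C:2](N)=O)/[CH:7]=[N:8]/C`. A class here gathers steps in which the same bonds change; in this step a carbon-carbon bond forms, a carbon-nitrogen bond breaks, a carbon-nitrogen single bond becomes a double bond and a carbon-carbon double bond becomes a single bond; its fellow members are steps that start from one molecule, from two public data sets, recomputed here. The class takes in which changing bonds share an atom and leaves out all else in a structure; in size the members go up to 10 non-hydrogen atoms.

The reactant is one open-chain molecule, and N8 has three carbon neighbours: the methyl carbon, the carbonyl carbon C2 and the alkene carbon C7. The alkene joins C7, which bears one hydrogen, to C4, which bears one hydrogen and a methyl group. As drawn, N8 on C7 and the methyl group on C4 stand on the same side of this double bond. Four bonds change among these atoms. The new bond C2-C4 forms between the carbonyl carbon and the methyl-bearing alkene carbon, and N8-C2 breaks. N8-C7 rises to a double bond, and C7-C4 drops to a single bond. At the saddle point, C2, C4, C7 and N8 form a ring of four atoms. The product is an imine and a primary amide in one open chain: C4 now bears the amide carbon C2, a methyl group, one hydrogen and C7, and the methyl group on N8 stands opposite C4 across the new double bond.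

One level throughout, B3LYP-D3(BJ)/def2-SVP, geometries and harmonic frequencies included; 298.15 K, an ideal gas at 1 atm; in this class one molecule passes through the saddle point; each barrier is taken from the minimum at the reactant end of the path. To the electronic barrier are added the changes in zero-point energy and thermal enthalpy and the entropy term, which is minus the temperature times the change in entropy. In free energy the barrier of this step reads 63.6 kcal/mol, in electronic energy 65.6 kcal/mol: they differ by the correction, -2.0 kcal/mol. Among 194 steps of this class the correction runs from -3.4 kcal/mol to -0.6 kcal/mol in four cases of five, with -1.7 kcal/mol as its median; the step told here lies inside that range. With 1.7 kcal/mol taken off, the electronic barrier met the barrier in free energy within 1.7 kcal/mol in at least four of five counted steps; the same serves for a further step of the class. Here: 63.9 kcal/mol with the median correction, 63.6 kcal/mol by the calculation: 0.3 kcal/mol apart, inside the margin.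

How often such an estimate holds was counted on some computed cases of the class; for further cases it may hold less often.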